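`c1ccc([C@@H:5]([O:8][CH:3]=[CH2:4])[CH:9]=[CH2:2])cc1`

Six atoms carry every change of this step: C5, O8, C3, C4, C2 and C9. In the reactant `c1ccc([C@@H:5]([O:8][CH:3]=[CH2:4])[CH:9]=[CH2:2])cc1` they stand as an open chain. O8 links the phenyl-bearing carbon C5 to the vinyl carbon C3, C3 is doubly bonded to the terminal methylene C4, and C5 also carries a second vinyl group, C9 doubly bonded to the terminal methylene C2. The two methylene ends, C4 and C2, are the ends of that chain and are unbonded to each other. In the product `c1ccc(/[CH:5]=[CH:9]/[CH2:2][CH2:4][CH:3]=[O:8])cc1` they are joined. C4-C2 forms and O8-C5 breaks. C3-O8 rises to a double bond, which gives the aldehyde group, and C5-C9 rises to a double bond next to the phenyl ring. C4-C3 drops to a single bond, and C9-C2 drops to a single bond. The whole change reads `c1ccc([C@@H:5]([O:8][CH:3]=[CH2:4])[CH:9]=[CH2:2])cc1>>c1ccc(/[CH:5]=[CH:9]/[CH2:2][CH2:4][CH:3]=[O:8])cc1`. At the saddle point the reacting atoms form a ring of six atoms with the shape of a chair.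

How high does this saddle point lie above the reactant, and how does the number move when the same geometries are evaluated with another functional or another basis set? An energy needs its convention stated beforehand: the level is B3LYP-D3(BJ)/def2-SVP in the gas phase and the energies are given in electronic energy, unless something else is named; a barrier is counted from the reactant at its lowest located minimum. For the geometry's own level the calculation gives a 24.5 kcal/mol barrier in electronic energy above the reactant at its lowest located minimum at B3LYP-D3(BJ)/def2-SVP in the gas phase. The accompanying energy change of the step comes out as a reaction energy of -20.8 kcal/mol in electronic energy between the separate, relaxed molecules of the two sides at B3LYP-D3(BJ)/def2-SVP in the gas phase.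

What does the dispersion term contribute? With the term left out, the calculation gives a 25.3 kcal/mol barrier in electronic energy above the reactant at its lowest located minimum at B3LYP/def2-SVP//B3LYP-D3(BJ)/def2-SVP in the gas phase. According to the calculation, at B3LYP-D3(BJ)/def2-SVP, in electronic energy, the D3(BJ) dispersion term moves the barrier, counted from the reactant at its lowest located minimum, by 0.8 kcal/mol, which counts as about the same.

Next the basis set is changed and the functional kept. The calculation then gives a 22.1 kcal/mol barrier in electronic energy above the reactant at its lowest located minimum at B3LYP-D3(BJ)/def2-TZVP//B3LYP-D3(BJ)/def2-SVP in the gas phase. As for the shift, going from B3LYP-D3(BJ)/def2-SVP to B3LYP-D3(BJ)/def2-TZVP//B3LYP-D3(BJ)/def2-SVP, in electronic energy in the gas phase, lowers the barrier, counted from the reactant at its lowest located minimum, by 2.5 kcal/mol. The energy change of the step is then a reaction energy of -20.8 kcal/mol in electronic energy between the separate, relaxed molecules of the two sides at B3LYP-D3(BJ)/def2-TZVP//B3LYP-D3(BJ)/def2-SVP in the gas phase.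

Now the functionals are taken one after another. With the next functional the calculation yields a 28.0 kcal/mol barrier in electronic energy above the reactant at its lowest located minimum at PBE0-D3(BJ)/def2-SVP//B3LYP-D3(BJ)/def2-SVP in the gas phase, and going from B3LYP-D3(BJ)/def2-SVP to PBE0-D3(BJ)/def2-SVP//B3LYP-D3(BJ)/def2-SVP, in electronic energy in the gas phase, raises the barrier, counted from the reactant at its lowest located minimum, by 3.5 kcal/mol. A further functional gives a 33.4 kcal/mol barrier in electronic energy above the reactant at its lowest located minimum at ωB97M-V/def2-SVP//B3LYP-D3(BJ)/def2-SVP in the gas phase, and going from B3LYP-D3(BJ)/def2-SVP to ωB97M-V/def2-SVP//B3LYP-D3(BJ)/def2-SVP, in electronic energy in the gas phase, raises the barrier, counted from the reactant at its lowest located minimum, by 8.9 kcal/mol. The remaining level changes functional and basis set in one move. For it the calculation gives a 31.5 kcal/mol barrier in electronic energy above the reactant at its lowest located minimum at M06-2X/def2-TZVP//B3LYP-D3(BJ)/def2-SVP in the gas phase. In the calculation, going from B3LYP-D3(BJ)/def2-SVP to M06-2X/def2-TZVP//B3LYP-D3(BJ)/def2-SVP, in electronic energy in the gas phase, raises the barrier, counted from the reactant at its lowest located minimum, by 7.0 kcal/mol.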